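`C/[N+:7]([CH2-:6])=[CH:2]/c1ccc(F)cc1.C[C:5]#[CH:8]>>C[N:7]1[CH2:6][C:5](C)=[CH:8][C@@H:2]1c1ccc(F)cc1`

`CC(C)/[CH:2]=[N+:7](/C)[CH2-:6].C[C:5]#[CH:8]>>CC(C)[C@H:2]1[N:7](C)[CH2:6][C:5](C)=[CH:8]1`

As drawn, from left to right, either reaction is a 1,3-dipolar cycloaddition of an azomethine ylide to an alkyne.

The two reactions differ in a single group, the one on C2 of the ylide: a phenyl ring with fluorine at its para position in the 4-fluorophenyl member, and a branched three-carbon group joined through its central carbon in the isopropyl member. In each ylide, C2 carries that group and one hydrogen and is double-bonded to N7, which bears a positive charge and a methyl group. N7 is also bonded to C6, a methylene end with a negative charge. The alkyne is propyne in both members, with C8 as its terminal carbon and C5 as the inner carbon, which carries a methyl group. Two bonds form, C2-C8 and C6-C5, and no bond breaks as drawn. C2-N7 drops to a single bond, and the triple bond C8-C5 becomes a double bond. The changed group therefore sits directly on a reacting atom, C2. Each product is a dihydropyrrole, a five-membered ring of N7, C6, C5, C8 and C2, with methyl groups on N7 and C5 and the changed group on C2, now a stereocentre.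

The two barriers have the same kind of zero: the separated molecules; one set of geometries, from B3LYP-D3(BJ)/def2-SVP, serves both levels; which barrier is the lower is said only for gaps over 1.0 kcal/mol; the numbers compared are electronic energies in the gas phase. The barriers at M06-2X/def2-TZVP are 4.7 kcal/mol for the 4-fluorophenyl member and 2.7 kcal/mol for the isopropyl member: the isopropyl member has the lower barrier, by 2.0 kcal/mol. For the 4-fluorophenyl member the barrier at ωB97M-V/def2-TZVP is 3.9 kcal/mol, for the isopropyl member it is 2.3 kcal/mol; between the two lies a gap of 1.6 kcal/mol, the isopropyl member being the lower. The barriers move by -0.8 kcal/mol for the 4-fluorophenyl member and by -0.4 kcal/mol for the isopropyl member between M06-2X/def2-TZVP and ωB97M-V/def2-TZVP; the gap between the two, counted as the isopropyl member's barrier less the 4-fluorophenyl member's, changes from -2.0 kcal/mol to -1.6 kcal/mol, by 0.4 kcal/mol. Among 178 counted pairs that 177 reactions of the class form, a barrier's move has a median size of 0.8 kcal/mol, a gap's move one of 0.2 kcal/mol, and eight of ten gaps move by no more than 0.3 kcal/mol; the order that is called at M06-2X/def2-TZVP, in 111 pairs, stands at ωB97M-V/def2-TZVP in 104, is turned round in none and is too close to call in 7; this pair is one of those counted. Where a further pair of the class comes in, carry the gap over from M06-2X/def2-TZVP to ωB97M-V/def2-TZVP unchanged and allow 0.3 kcal/mol, which covers eight cases of ten; a barrier by itself moves by 0.8 kcal/mol in the median, at least twice as far as a gap (0.2 kcal/mol); these numbers are on the change of level alone, not on how true either level is. With 0.4 kcal/mol, the move of this pair's gap lies beyond the allowance of 0.3 kcal/mol; and the order stands: the lower barrier is the isopropyl member's at M06-2X/def2-TZVP and at ωB97M-V/def2-TZVP.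

How often such an estimate holds was counted on some computed cases of the class; for further cases it may hold less often.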